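Bonds to make and break in `CC(C)/[CH:1]=[S+:7]/[O-:6].C[C:8]#[C:2]CC#N>>CC(C)[C@@H:1]1[S:7][O:6][C:8](C)=[C:2]1CC#N`: C1-C2 forms and O6-C8 forms. C1-S7 drops to a single bond. C2-C8 is a triple bond in the alkyne and a double bond in the product. Nothing is drawn as breaking outright. C1 carries the isopropyl group, C2 the arm with the cyano group, C8 the methyl group. The product ring has five atoms: C1, S7, O6, C8 and C2.

As drawn, from left to right, this step is a 1,3-dipolar cycloaddition of a sulfine (a thiocarbonyl oxide) to an alkyne. This sulfine has two forms, and this step starts from the one with the larger group on carbon across from the oxygen; its barrier and reaction energy count from that form alone.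

What I want to pin down for my later self: how high is the saddle point of this step? When someone quotes the barrier, which number do they mean? How far apart do the kinds of energy sit, how far apart the levels on the same geometries, and what does a continuum solvent do to the number?

Convention for these notes: unless something else is named, barriers are counted from the separated molecules and given in electronic energy, in the gas phase, at ωB97M-V/def2-TZVP//B3LYP-D3(BJ)/def2-SVP. On that footing the step has a 21.3 kcal/mol barrier in electronic energy above the separated molecules at ωB97M-V/def2-TZVP//B3LYP-D3(BJ)/def2-SVP in the gas phase.

Now walk through the kinds of energy at the same saddle point, one term at a time. With zero-point energy the saddle point stands at a 22.6 kcal/mol barrier in electronic energy with zero-point energy above the separated molecules at ωB97M-V/def2-TZVP//B3LYP-D3(BJ)/def2-SVP in the gas phase. Enthalpy comes after that, with a 21.9 kcal/mol barrier in enthalpy above the separated molecules at ωB97M-V/def2-TZVP//B3LYP-D3(BJ)/def2-SVP in the gas phase. Free energy is the next entry, and the calculation arrives at a 36.7 kcal/mol barrier in free energy (harmonic, 1 atm) above the separated molecules at ωB97M-V/def2-TZVP//B3LYP-D3(BJ)/def2-SVP in the gas phase. Changing the treatment of the low modes gives a 36.8 kcal/mol barrier in free energy (low modes after Grimme, 1 atm) above the separated molecules at ωB97M-V/def2-TZVP//B3LYP-D3(BJ)/def2-SVP in the gas phase. The standard state of a free energy is the reference concentration or pressure assigned to each species, for dissolved species a fixed concentration. Switching the standard state gives a 34.8 kcal/mol barrier in free energy (harmonic, 1 M) above the separated molecules at ωB97M-V/def2-TZVP//B3LYP-D3(BJ)/def2-SVP in the gas phase, and the low-mode treatment then gives a 34.9 kcal/mol barrier in free energy (low modes after Grimme, 1 M) above the separated molecules at ωB97M-V/def2-TZVP//B3LYP-D3(BJ)/def2-SVP in the gas phase.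

I also want one comparison at the level of the geometries, for the free energy that carries the low-mode treatment. At B3LYP-D3(BJ)/def2-SVP in the gas phase, free energy (low modes after Grimme, 1 atm) in place of electronic energy raises the barrier, counted from the separated molecules, by 15.5 kcal/mol.

Next question: keep the geometries, change the level. In the calculation, the barrier in electronic energy above the separated molecules in the gas phase, always with the saddle point and the minima on both sides as optimised at B3LYP-D3(BJ)/def2-SVP, comes to 10.9 kcal/mol at B3LYP-D3(BJ)/def2-SVP, 18.5 kcal/mol at ωB97X-D/6-311+G(d,p), 16.1 kcal/mol at ωB97X-D/def2-SVP, 23.9 kcal/mol at ωB97X-D/def2-TZVP and 21.3 kcal/mol at ωB97M-V/def2-TZVP. Now each of those against the geometry's own level, one at a time. With B3LYP-D3(BJ)/def2-SVP as the reference, ωB97X-D/def2-SVP//B3LYP-D3(BJ)/def2-SVP gives a barrier, counted from the separated molecules, that is 5.2 kcal/mol higher, in electronic energy in the gas phase. Next, with B3LYP-D3(BJ)/def2-SVP as the reference, ωB97X-D/6-311+G(d,p)//B3LYP-D3(BJ)/def2-SVP gives a barrier, counted from the separated molecules, that is 7.6 kcal/mol higher, in electronic energy in the gas phase. And then, with B3LYP-D3(BJ)/def2-SVP as the reference, ωB97X-D/def2-TZVP//B3LYP-D3(BJ)/def2-SVP gives a barrier, counted from the separated molecules, that is 13.0 kcal/mol higher, in electronic energy in the gas phase.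

Solvent comes last, through two continuum models for each of two solvents. The barrier, counted from the separated molecules, rises by 2.5 kcal/mol on the way from the gas phase into a conductor-like polarizable continuum model of acetonitrile, at B3LYP-D3(BJ)/def2-SVP, in electronic energy, and the barrier, counted from the separated molecules, rises by 2.7 kcal/mol on the way from the gas phase into the SMD (solvation model based on density) continuum model of acetonitrile, at B3LYP-D3(BJ)/def2-SVP, in electronic energy. For the second solvent, the barrier, counted from the separated molecules, rises by 1.4 kcal/mol on the way from the gas phase into a conductor-like polarizable continuum model of toluene, at B3LYP-D3(BJ)/def2-SVP, in electronic energy, and the barrier, counted from the separated molecules, rises by 2.4 kcal/mol on the way from the gas phase into the SMD (solvation model based on density) continuum model of toluene, at B3LYP-D3(BJ)/def2-SVP, in electronic energy.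

Where does the step lead? The step shows a reaction energy of -47.6 kcal/mol in electronic energy between the minima at the two ends of the path at ωB97M-V/def2-TZVP//B3LYP-D3(BJ)/def2-SVP in the gas phase. It also shows a reaction energy of -56.0 kcal/mol in electronic energy between the minima at the two ends of the path at B3LYP-D3(BJ)/def2-SVP in the gas phase.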